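Student: When `[O-:9][N+:2]#[C:3]c1ccc(F)cc1` meets `[CH2:6]=[CH:1]COC`, what actually happens between the two drawings, and how high is the hill?

Begin with the bonds. Two bonds form: C3-C6 is a new bond between the carbon that carries the fluorophenyl ring and the methylene end of the alkene, and O9-C1 is a new bond between the negatively charged oxygen and the alkene carbon that carries the methoxymethyl group. With labels the whole change is `Fc1ccc([C:3]#[N+:2][O-:9])cc1.COC[CH:1]=[CH2:6]>>COC[C@@H:1]1[O:9][N:2]=[C:3](c2ccc(F)cc2)[CH2:6]1`. Inside the partners, C3-N2 drops to a double bond and C6-C1 drops to a single bond. No bond is cut outright. Count the atoms that take part: C3, N2 and O9 from one partner, C1 and C6 from the other. They close a ring of five atoms, and that ring remains in the product `COC[C@H:1]1[CH2:6][C:3](c2ccc(F)cc2)=[N:2][O:9]1`, with the fluorophenyl group on C3 and the methoxymethyl group on C1.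

The drawings leave several things open. Is there any stop along the way? Where on the path does the top of the hill lie? How high is it? And where do the two new bonds stand at chosen places along the path?

Two conventions are needed for what comes next. For the bonds, bond orders are Wiberg bond orders in the IAO basis and charges are IAO charges. For the energies, energies are given in electronic energy at B3LYP-D3(BJ)/def2-SVP in the gas phase, unless something else is named, and a barrier is counted from the complex of the two partners.

Take the question about a stop. According to the calculation, the path runs in one stage. Where does the top lie? On the computed path, the transition state comes at 34% of the stretch of the path in which the bonds change. Read by the bonds themselves, judged by how far the bond changes have come, the transition state is early.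

Now the height. The climb to that saddle point comes out as a 12.9 kcal/mol barrier in electronic energy above the complex of the two partners at B3LYP-D3(BJ)/def2-SVP in the gas phase. On the same geometries, the second method yields a 16.0 kcal/mol barrier in electronic energy above the complex of the two partners at ωB97M-V/def2-TZVP//B3LYP-D3(BJ)/def2-SVP in the gas phase.

Next, walk past the top and look at the two gaps in the ring, the one between the two carbons and the one between oxygen and carbon. Look at both the distance and the bond order of each, and note the energy beside them. The computed path shows that at 52% of the stretch of the path in which the bonds change the electronic energy at B3LYP-D3(BJ)/def2-SVP in the gas phase is 8.6 kcal/mol above the complex of the two partners, with C3-C6 at 1.99 Å (bond order 0.58), O9-C1 at 2.18 Å (0.40).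

How does each new bond pace its own change? For the carbon-carbon contact, C3-C6 reaches half of its change at 47% of the stretch of the path in which the bonds change. For the oxygen-carbon contact, O9-C1 reaches half of its change at 57% of that stretch.

What remains is the product end of the stretch. The thing to look at there is the same pair of contacts, now as members of the closed ring of the product, and the energy relative to where the two partners started. In the calculation, at 100% of the stretch of the path in which the bonds change the electronic energy at B3LYP-D3(BJ)/def2-SVP in the gas phase is 30.5 kcal/mol below the complex of the two partners, with C3-C6 at 1.56 Å (bond order 0.97), O9-C1 at 1.61 Å (0.84).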